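Which bonds have to be made and broken, named by their atom labels, in `CC(=O)/[CH:3]=[N+:9](/C)[O-:1].COC(=O)[C:7]#[C:6]C(F)(F)F>>COC(=O)[C:7]1=[C:6](C(F)(F)F)[C@H:3](C(C)=O)[N:9](C)[O:1]1`? As drawn, from left to right, this step is a 1,3-dipolar cycloaddition of a nitrone to an alkyne.

Two bonds have to be made, C3-C6 and O1-C7. No pair of atoms bonded on the reactant side comes apart on the product side.

What does the nitrone bring? C3-N9 is drawn as a double bond, with a formal positive charge on N9 and a formal negative charge on O1. An acetyl group stands on C3, and a methyl group stands on N9.

What does the alkyne bring? C6-C7 is drawn as a triple bond, and its two carbons carry different groups: the trifluoromethyl group on C6, the methyl ester group on C7.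

Which end of the alkyne meets which end of the nitrone? O1 bonds to C7, the carbon with the ester group, and C3 bonds to C6, the carbon with the trifluoromethyl group.

What stands on the product side? It is one molecule, with a five-membered ring of O1, C7, C6, C3 and N9. C3-N9 drops to a single bond, and C6-C7 drops to a double bond. N9 and O1 carry no formal charge in the product. C3 is drawn as a stereocentre with one defined configuration.

Both reaction energies are taken between the separate, relaxed molecules of the two sides, the reactant side's energy being taken off the product side's; the class is one in which two molecules become one; geometries, harmonic frequencies and energies are all computed at B3LYP-D3(BJ)/def2-SVP in the gas phase; 298.15 K, every species an ideal gas at 1 atm. The correction of this step is +16.2 kcal/mol: its reaction energy is -52.6 kcal/mol in electronic energy and -36.4 kcal/mol in free energy. +14.1 kcal/mol is the entropy term by itself: two freely moving molecules have become one, which trades translation and rotation for vibration; zero-point energy and thermal enthalpy make up the other +2.1 kcal/mol of the correction. Class aside, over 22,021 computed steps in which two molecules become one, none larger than 28 non-hydrogen atoms, the middle one of the corrections is +18.1 kcal/mol; four in five stay between +16.1 kcal/mol and +19.7 kcal/mol; where no class is known, add 18.1 kcal/mol to the electronic reaction energy and keep a margin of 2.0 kcal/mol. That margin comes from the classes counted, most of them cycloadditions, and does not hold for every class: many steps that join two molecules add only about 15 kcal/mol. For the 422 steps counted in this class alone the correction has a median of +16.9 kcal/mol and spans +15.4 kcal/mol to +18.3 kcal/mol in four cases of five; this step's own correction lies inside that range. The class's rule gives a further step's reaction energy in free energy as its electronic reaction energy plus 16.9 kcal/mol, give or take 1.5 kcal/mol (how far that range reaches from its median); the margins told here describe the correction's spread, not the reaction energy's accuracy. For this step the count of molecules alone leads to -34.5 kcal/mol, the calculation to -36.4 kcal/mol: a gap of 1.9 kcal/mol, inside the count's margin of 2.0 kcal/mol. By the class's median, -52.6 kcal/mol plus 16.9 kcal/mol, the estimate for this step is -35.7 kcal/mol: a gap of 0.7 kcal/mol to the computed -36.4 kcal/mol, inside the class's margin of 1.5 kcal/mol; on this step the class's rule is the closer of the two.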